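The forecaster's first thought on seeing `C=C(C1OCCO1)/[CH:3]=[CH:2]\[CH:6]=[CH:4]/[CH3:8]>>C=C(C1OCCO1)[CH2:3]/[CH:2]=[CH:6]\[CH:4]=[CH2:8]` was of a cis chain that should hold the methyl group and C3 close together. The step drawn here, read from left to right, is a [1,5]-sigmatropic hydrogen shift. H8 leaves the methyl carbon C8 and arrives on C3, and the carbon chain between these two atoms runs through C4, C6 and C2. C2-C3 and C4-C6 drop to single bonds, while C6-C2 and C8-C4 rise to double bonds. C3 ends as a saturated carbon bearing two hydrogens, and C8 ends as the terminal methylene of a new diene. The carbon attached to C3 carries a terminal methylene group and a cyclic acetal. The acetal is a five-membered ring with two oxygen atoms.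

The forecaster reasoned that C3 belonged to a fully conjugated triene in the reactant. It reasoned that the shift would saturate C3 and cut the acetal-bearing alkene off from the remaining diene. The reactant should then enjoy more conjugation than the product, and that loss should raise the barrier above that of a bare pentadiene. The forecaster judged the acetal too remote to exert much further electronic influence. The primary methyl carbon C8 should offer no special ease in the breaking bond. These considerations would fix its estimate of the barrier. The hydrogen was expected to sit nearly midway between C8 and C3. Both partial bonds should be stretched, and the one to C3 should be very slightly the longer, because the cyclic array would be nearly symmetric. The forecaster judged the position of the saddle point central.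

The geometry of the migrating hydrogen comes next. The reactant has H8-C8 at 1.10 Å at the reactant end of the path. The optimised saddle point has H8-C8 at 1.43 Å at the transition state. The forecast of 1.39 Å for H8-C8 was 0.04 Å too short, which counts as a hit. On the receiving side, the same structure shows H8-C3 at 1.46 Å. The forecast of 1.42 Å for H8-C3 was 0.04 Å too short, which counts as a hit. H8-C3 at the transition state, 1.46 Å, and H8-C8, 1.43 Å, are about the same. The product has H8-C3 at 1.10 Å at the product end of the path.

Electronic structure gives a second view of the saddle point. For this purpose, by bond order is meant the Wiberg bond order in the IAO basis, by charge the IAO charge. The calculation shows a bond order of 0.46 for H8-C8 at the transition state and a bond order of 0.43 for H8-C3. Along the carbon chain, the same point has a bond order of 1.43 for C8-C4 and a bond order of 1.52 for C6-C2. The other pair of chain bonds stands at a bond order of 1.39 for C4-C6 and a bond order of 1.30 for C2-C3. The migrating atom carries H8 with a charge of 0.15 e at the reactant end of the path and H8 with a charge of 0.15 e at the transition state. The carbon that gives it up has C8 with a charge of -0.39 e at the reactant end of the path and C8 with a charge of -0.34 e at the transition state. The carbon that receives it has C3 with a charge of -0.14 e at the reactant end of the path and C3 with a charge of -0.21 e at the transition state.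

How far has the hydrogen transfer come at the saddle point? H8-C8 has made 52% of its change in bond order, and H8-C3 has made 47% of its change in bond order. The two forming and breaking bonds have made 49% of their change in bond order on average, with a synchronicity of 0.96 at the transition state. The blind forecast that the transition state would be central holds: the saddle point is central. The path runs in one stage. Along the path H8-C8 and H8-C3 change together.

Energy remains. For the figures that now enter, here the level is B3LYP-D3(BJ)/def2-SVP in the gas phase, energies are told in electronic energy and a barrier is measured from the reactant at its lowest located minimum, save where something else is named. The two ends of the path are separated by a 3.1 kcal/mol reaction energy between the reactant and the product, each at its lowest located minimum, in electronic energy at B3LYP-D3(BJ)/def2-SVP in the gas phase. For the climb to the saddle point, one evaluation gives a barrier of 42.1 kcal/mol above the reactant at its lowest located minimum, in electronic energy at B3LYP/6-31G(d)//B3LYP-D3(BJ)/def2-SVP in the gas phase. A second yields a barrier of 39.5 kcal/mol above the reactant at its lowest located minimum, in electronic energy at M06-2X/def2-TZVP//B3LYP-D3(BJ)/def2-SVP in the gas phase. A third comes to a barrier of 38.9 kcal/mol above the reactant at its lowest located minimum, in electronic energy at ωB97M-V/def2-TZVP//B3LYP-D3(BJ)/def2-SVP in the gas phase. Finally, the calculation has a barrier of 37.7 kcal/mol above the reactant at its lowest located minimum, in electronic energy at B3LYP-D3(BJ)/def2-SVP in the gas phase. The blind forecast of 35.0 kcal/mol for the barrier in electronic energy above the reactant at its lowest located minimum at B3LYP-D3(BJ)/def2-SVP in the gas phase was 2.7 kcal/mol too low.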